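Given `Clc1cccc([C@H:6]2[CH:7]=[CH:1][CH:3]=[CH:5]2)c1>>Clc1cccc([C:6]2=[CH:7][CH:1]=[CH:3][CH2:5]2)c1`, which bonds have to change in this step, and how high is its barrier?

Start with the two bonds that carry the hydrogen: H6-C5 forms and H6-C6 breaks. C5 and C6 are neighbours in the ring, so H6 moves by one position. No carbon changes its neighbours, and the five-membered ring stays closed on both sides of the arrow.

Now take the ring atom by atom. Going round it, the carbons are C6, C7, C1, C3 and C5, and C5 is joined back to C6. In the reactant, C6 is the one saturated ring carbon. It bears H6 and the meta-chlorophenyl group, and the double bonds of the ring lie at C7-C1 and C3-C5.

Take H6 over to C5 and the valences need new partners. C5 gives up its double bond to C3 and becomes a methylene carbon with two hydrogens. C6 has lost its hydrogen and needs a double bond, which it finds with C7. C7 therefore keeps a double bond, now to C6, and C1 and C3 pair up with each other. In labels, C6-C7 rises to a double bond and C1-C3 rises to a double bond, while C7-C1 drops to a single bond and C3-C5 drops to a single bond.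

So one bond forms, one breaks and four change order. The product is again a cyclopentadiene ring, now with the aryl group on a carbon of a double bond. No bond of the aryl ring changes, the carbon-chlorine bond stays as drawn, and neither side carries a formal charge.

That settles the bonds, which leaves the height of the barrier.

No structure was relaxed in a solvent: each number there rests on single points at the gas-phase geometries and is set against the gas phase; energies are electronic, at B3LYP-D3(BJ)/def2-SVP, the barrier counted from the minimum at the reactant end of the path; 0.5 kcal/mol or less counts as about the same.

The calculation gives the shift of H6 from C6 to C5 a barrier of 23.2 kcal/mol in the gas phase.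

Acetonitrile lowers the barrier by 1.0 kcal/mol in the conductor-like model and lowers it by 1.7 kcal/mol in SMD.

Toluene lowers the barrier by 0.6 kcal/mol in the conductor-like model and lowers it by 0.8 kcal/mol in SMD.

Between the two solvents in the conductor-like model the barrier differs by 0.4 kcal/mol, which counts as about the same.

Charges are IAO charges.

The named atoms as drawn are the five ring carbons C6, C7, C1, C3 and C5 and the migrating hydrogen H6, and the bonds that change at them are H6-C5, H6-C6, C6-C7, C1-C3, C7-C1 and C3-C5.

The named atoms bear 0.20 e more charge, whatever its sign, at the transition state than at the reactant end of the path.

Of every 100 steps computed alike whose named atoms bear over 0.10 e more charge, signs aside, at the transition state, acetonitrile in the conductor-like model lowers the barrier in 64, leaves it about the same in 20 and raises it in 16: this step is one of the 64 with the lower barrier; in SMD acetonitrile lowers this step's barrier.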